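`[H]/N=[C:9](C)/[N:2]=[C:7](/C)[N:8](C)C`

Each of the two carbons C7 and C9 carries a methyl group, C7 also carries the dimethylamino nitrogen N8, and C9 also carries an imine nitrogen with one hydrogen on it: `[H]/N=[C:9](C)/[N:2]=[C:7](/C)[N:8](C)C>>[H]/N=[C:9](\C)[N:8](C)C.C[C:7]#[N:2]`. In this step a carbon-nitrogen bond forms, two carbon-nitrogen bonds break and a carbon-nitrogen double bond becomes a triple bond; the steps of its class, steps that start from one molecule, taken from a public data set and computed anew, all share this pattern of bonds between the same elements. The sorting looks at the changing bonds and at which of them share an atom, at nothing beyond in the molecule; the members hold up to 9 non-hydrogen atoms.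

Notes to self on the reactant: it's one open chain, and the bridge between the two carbons is N2, which has a single bond to C9, a double bond to C7 and no hydrogen. The imine nitrogen is double-bonded to C9. N8 has three carbon neighbours, its two methyls and C7, and bears no hydrogen. Now the changes. The dimethylamino group swaps carbons: N8-C7 breaks and N8-C9 forms, in the same step. C9-N2 breaks too, which splits the chain in two, and C7-N2 rises to a triple bond. At the saddle point the reacting atoms N8, C9, N2 and C7 form a ring of four atoms. Two molecules come out. C9 now bears N8 where N2 stood, giving an amidine, and the new triple bond belongs to acetonitrile, with N2 as its bare terminal nitrogen.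

Barriers from the minimum at the reactant end of the path, in electronic energy, in the gas phase, on geometries optimised at B3LYP-D3(BJ)/def2-SVP. Between B3LYP/def2-SVP and B3LYP-D3(BJ)/def2-SVP this step's barrier moves by -2.3 kcal/mol: from 66.2 kcal/mol to 63.9 kcal/mol. Among the 36 steps of its class computed alike the median move is -0.8 kcal/mol; between -1.7 kcal/mol and -0.1 kcal/mol lie eight of ten: this step lies under the lower end of that span. Here the allowance outweighs the class's median move, -0.8 kcal/mol; take the barrier at B3LYP/def2-SVP of a next step computed alike and add the median of its class; the barrier at B3LYP-D3(BJ)/def2-SVP should lie within 0.9 kcal/mol of that: eight of ten or more of the counted steps lay inside. If nothing is added, this step's barrier at B3LYP/def2-SVP is 2.3 kcal/mol off the one at B3LYP-D3(BJ)/def2-SVP; once the median is added the distance is 1.5 kcal/mol (the sum: 65.4 kcal/mol): outside the allowance. This step is one of the 36 steps counted.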